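`C/[N:2]=[CH:1]/[C:6](C(F)(F)F)=[CH:4]\[O:8][C:7](C)=O>>C[N:2](/[CH:1]=[C:6](/C(F)(F)F)[CH:4]=[O:8])[C:7](C)=O`

`C/[N:2]=[CH:1]/[C:6]([N+](=O)[O-])=[CH:4]\[O:8][C:7](C)=O>>C[N:2](/[CH:1]=[C:6](/[N+](=O)[O-])[CH:4]=[O:8])[C:7](C)=O`

The pair shown is made of two reactions of a single class: each time, from left to right as drawn, a 1,5-shift of an acyl group from oxygen to nitrogen.

One group separates the two reactions: the trifluoromethyl member carries a trifluoromethyl group on C6 where the nitro member carries a nitro group, on the left-hand side and on the right-hand side alike. The left-hand side of each reaction is an open chain: a methyl group on N2, N2 double-bonded to C1, C1 joined to C6, C6 double-bonded to C4, and C4 joined to O8, which bears the acetyl group through C7. The right-hand side of each is an amide with an aldehyde end: N2 holds the methyl group, C1 and the acetyl group, and C4 and O8 form the aldehyde. The right-hand side has the new bond N2-C7, and O8-C7 is lost. Along the chain, N2-C1 drops to a single bond, C1-C6 rises to a double bond, C6-C4 drops to a single bond and C4-O8 rises to a double bond. The changed group is bonded to C6, an atom whose bonds to C1 and C4 both change. C6 lies two bonds from N2, two bonds from O8 and three bonds from C7.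

Only the medium changes; the reaction energies stay electronic and at B3LYP-D3(BJ)/def2-SVP; which member has the lower, that is the more negative, reaction energy is said only for differences above 1.0 kcal/mol; the structures of reactants and products were optimised once, in the gas phase, and both media use them; one definition serves both members: right-hand side less left-hand side, taken between the reactant and the product, each at its lowest located minimum.

The trifluoromethyl member's reaction energy in the gas phase amounts to -11.5 kcal/mol, the nitro member's to -14.1 kcal/mol; the two differ by 2.6 kcal/mol, with the nitro member the lower.

The trifluoromethyl member has a reaction energy of -12.8 kcal/mol in a conductor-like polarizable continuum model of acetonitrile, the nitro member one of -16.8 kcal/mol: the nitro member is lower in reaction energy by 4.0 kcal/mol.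

The difference, the nitro member's reaction energy less the trifluoromethyl member's, is what a formal exchange would cost or give: the nitro member's reaction forwards together with the trifluoromethyl member's backwards.

As the medium changes, the trifluoromethyl member's reaction energy shifts by -1.3 kcal/mol, the nitro member's by -2.7 kcal/mol; the difference was -2.6 kcal/mol and becomes -4.0 kcal/mol: a change of 1.4 kcal/mol.

From 148 reactions of this class 169 pairs were formed and counted: signs aside, the median is 2.0 kcal/mol for a reaction energy's shift and 1.1 kcal/mol for a difference's change, and 2.2 kcal/mol bounds the change in eight pairs out of ten; for the 108 pairs that can be ranked in the gas phase, the ranking in the conductor-like model of acetonitrile is the same in 82, reversed in 2 and too close to call in 24; this pair was itself counted for the class.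

In the case of one more pair from this class, the difference in the gas phase serves as the estimate in the conductor-like model of acetonitrile, to within 2.2 kcal/mol eight times out of ten; the lower member stays the lower in 82 of 108 pairs that can be ranked; one reaction energy alone shifts by 2.0 kcal/mol in the median, more than the 1.1 kcal/mol of a difference but short of double; the counts compare one setting with the other and give no verdict on the continuum model.

Held against that rule, this pair's difference changes by 1.4 kcal/mol, within the rule's 2.2 kcal/mol; the ranking is the same both times: the nitro member lies lower in the gas phase and in the conductor-like model of acetonitrile.

How often such an estimate holds was counted on some computed cases of the class; for further cases it may hold less often.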